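In `COC(=O)[N+:1](=[O:7])[O-:8]` the nitrogen N1 carries a methoxycarbonyl group and two oxygens, O7 and O8. N1 is drawn with a formal plus charge and O8 with a formal minus charge, while O7 is drawn with a double bond to N1. In `COC(=O)[CH:2]=[CH2:6]` the carbon C2 carries a methyl ester group and one hydrogen, and it is joined by a double bond to C6, a methylene end.

Which bonds must change? Two bonds form, O7-C6 and O8-C2, each joining an oxygen of the nitro group to an alkene carbon. C6-C2 drops to a single bond, and O7-N1 drops to a single bond. The product is a ring of five atoms, N1, O7, C6, C2 and O8, with the ester group on C2 and the methoxycarbonyl group on N1.

Does the fork lie in the bonds? Both paths share that list of bonds, and each has a transition state in which the reacting atoms form a ring of five atoms, with a carbonyl group s-cis to the reacting double bond beside it on both paths. They go by two names. The endo path leads to `COC(=O)[N:1]1[O:7][CH2:6][C@@H:2](C(=O)OC)[O:8]1` and the exo path leads to `COC(=O)[N:1]1[O:7][CH2:6][C@H:2](C(=O)OC)[O:8]1`, two products drawn with opposite configuration at C2. These are mirror images, and the hand drawn is arbitrary, as each path gives both.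

What should separate the two paths, judging by the structures alone? The forecaster reasoned that attraction between the acrylate ester and the nitro group would be weak. The forecaster argued that repulsion and electrostatics would decide the matter. In the endo arrangement the acrylate ester should sit close to the ester on N1. That arrangement would bring two carbonyl oxygens near each other. In the exo arrangement the ester would be turned away into open space, and its carbonyl oxygen would avoid the oxygens of the nitro group. The forecaster expected that the exo path would have the lower barrier. The forecaster judged that the two carbonyl groups could rotate partly apart, and it guessed a definite figure for the gap.

What follows is electronic energy at ωB97M-V/def2-TZVP on geometries from B3LYP-D3(BJ)/def2-SVP in the gas phase wherever nothing else is named, with each barrier counted from the separated molecules. Turning to the two barriers: the blind forecast that the exo path would have the lower barrier does not hold: the barrier in electronic energy above the separated molecules at ωB97M-V/def2-TZVP//B3LYP-D3(BJ)/def2-SVP in the gas phase on the endo path, 18.1 kcal/mol, is lower than that on the exo path, 22.8 kcal/mol. The blind forecast of 1.5 kcal/mol for the gap by which the exo path would lie below the other, both barriers taken in electronic energy above the separated molecules at ωB97M-V/def2-TZVP//B3LYP-D3(BJ)/def2-SVP in the gas phase, came out 6.2 kcal/mol too large.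

How far apart do the two paths stand in the calculation? The barrier in electronic energy above the separated molecules at ωB97M-V/def2-TZVP//B3LYP-D3(BJ)/def2-SVP in the gas phase of the exo path lies 4.7 kcal/mol above that of the endo path. At this fork, the endo path is favoured over the exo path, of the paths computed. A second reckoning stands beside this one: the barrier in electronic energy above the separated molecules at B3LYP-D3(BJ)/def2-SVP in the gas phase on the exo path, 17.3 kcal/mol, is higher than that on the endo path, 11.6 kcal/mol.

What of the two products? The reaction energy in electronic energy between the separate, relaxed molecules of the two sides at ωB97M-V/def2-TZVP//B3LYP-D3(BJ)/def2-SVP in the gas phase on the endo path, -17.8 kcal/mol, and that on the exo path, -17.8 kcal/mol, are about the same.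

What do the two transition states look like? Bond orders are Wiberg bond orders in the IAO basis and charges are IAO charges, at B3LYP-D3(BJ)/def2-SVP. In the calculation, the transition state is central in both paths. The optimised endo structure has O7-C6 at 1.77 Å and O8-C2 at 2.07 Å at the endo transition state. Its exo partner has O7-C6 at 1.83 Å and O8-C2 at 2.05 Å at the exo transition state. Set side by side, O7-C6 at the exo transition state, 1.83 Å, is longer than that bond at the endo transition state, 1.77 Å.

Which features do the two structures share? The two paths are about the same in the O8-C2 distance, the charge on O7 and the charge on C2, all at the transition state.

What remains of the charges? The endo structure carries O8 with a charge of -0.30 e at the endo transition state and C6 with a charge of -0.14 e. The exo structure carries O8 with a charge of -0.32 e at the exo transition state and C6 with a charge of -0.16 e.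

Does the barrier go along with the O7-C6 distance at the transition state?

In this pair the lower barrier in electronic energy above the separated molecules at ωB97M-V/def2-TZVP//B3LYP-D3(BJ)/def2-SVP in the gas phase goes with the shorter O7-C6 distance at the transition state.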